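`C[C:9](C)=[N+:6](c1ccccc1)[BH3-:8]`

I start with what hangs on the reacting atoms. C9 carries two methyl groups and a double bond to N6. N6 carries a phenyl ring and a bond to B8. B8 carries three hydrogens, and H8 is one of them. N6 has a formal plus charge and B8 a formal minus. Here is the step as drawn: `C[C:9](C)=[N+:6](c1ccccc1)[BH3-:8]>>C[CH:9](C)[N:6](c1ccccc1)[BH2:8]`. The step drawn here, read from left to right, is a hydride shift from boron to carbon in the Lewis adduct of a borane and an imine. The step starts from the Lewis adduct of the borane and the imine, and the B-N bond stays; this calculation treats that adduct alone, in the gas phase.

I read across the arrow. H8-C9 forms and B8-H8 breaks. C9-N6 drops to a single bond. The product is neutral as drawn, with no formal charges left.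

How high is the climb? The forecaster pictured H8 bridging across N6. It reasoned that the angle at N6 would have to close for that. The forecaster expected this tight geometry to set the barrier. It reasoned that the two methyl groups on C9 would make that carbon a poorer acceptor. The forecaster expected them to add a little to the climb.

And the driving force? The forecaster reasoned that the step would run strongly downhill. It reasoned that a strong carbon-hydrogen bond would replace a weaker boron-hydrogen bond. It argued that the separated charges would cancel. It reasoned that the nitrogen lone pair would feed the vacant boron orbital in the product.

Now I need an energy. What follows is electronic energy at ωB97M-V/def2-TZVP on geometries from B3LYP-D3(BJ)/def2-SVP in the gas phase wherever nothing else is named, with each barrier counted from the reactant at its lowest located minimum. I begin at the saddle point, where the calculation finds a barrier in electronic energy above the reactant at its lowest located minimum at ωB97M-V/def2-TZVP//B3LYP-D3(BJ)/def2-SVP in the gas phase that comes to 25.8 kcal/mol. The blind forecast of 18.0 kcal/mol for the barrier in electronic energy above the reactant at its lowest located minimum at ωB97M-V/def2-TZVP//B3LYP-D3(BJ)/def2-SVP in the gas phase came out 7.8 kcal/mol too low.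

I take the kinds of energy one at a time. The first stop leaves me with a barrier in electronic energy with zero-point energy above the reactant at its lowest located minimum at ωB97M-V/def2-TZVP//B3LYP-D3(BJ)/def2-SVP in the gas phase that comes to 25.1 kcal/mol. Going from electronic energy to enthalpy at B3LYP-D3(BJ)/def2-SVP in the gas phase lowers the barrier, counted from the reactant at its lowest located minimum, by 1.3 kcal/mol. Then comes free energy, and I write down a barrier in free energy (harmonic, 1 atm) above the reactant at its lowest located minimum at ωB97M-V/def2-TZVP//B3LYP-D3(BJ)/def2-SVP in the gas phase that comes to 26.8 kcal/mol.

The treatment of low modes after Grimme gives each vibration an entropy between that of a harmonic oscillator and that of a free rotor, nearer the rotor the softer the vibration, while zero-point energy and enthalpy stay harmonic. With that treatment I have a barrier in free energy (low modes after Grimme, 1 atm) above the reactant at its lowest located minimum at ωB97M-V/def2-TZVP//B3LYP-D3(BJ)/def2-SVP in the gas phase that comes to 26.2 kcal/mol. The standard state is my next switch, and there I note a barrier in free energy (low modes after Grimme, 1 M) above the reactant at its lowest located minimum at ωB97M-V/def2-TZVP//B3LYP-D3(BJ)/def2-SVP in the gas phase that comes to 26.2 kcal/mol.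

Where does the count start? I can also start it at the end of the path itself. From there I read a barrier in electronic energy above the minimum at the reactant end of the path at ωB97M-V/def2-TZVP//B3LYP-D3(BJ)/def2-SVP in the gas phase that comes to 25.8 kcal/mol.

Now I turn to where the step leads. The path ends at a reaction energy in electronic energy between the minima at the two ends of the path at ωB97M-V/def2-TZVP//B3LYP-D3(BJ)/def2-SVP in the gas phase that comes to -24.2 kcal/mol. My second figure is a reaction energy in electronic energy between the minima at the two ends of the path at B3LYP-D3(BJ)/def2-SVP in the gas phase that comes to -23.9 kcal/mol. My third is a reaction energy in electronic energy between the separate, relaxed molecules of the two sides at ωB97M-V/def2-TZVP//B3LYP-D3(BJ)/def2-SVP in the gas phase that comes to -24.2 kcal/mol. Concerning the driving force, the blind forecast of -30.0 kcal/mol for the reaction energy in electronic energy between the separate, relaxed molecules of the two sides at ωB97M-V/def2-TZVP//B3LYP-D3(BJ)/def2-SVP in the gas phase came out 5.8 kcal/mol too low.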